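`C/[N+:7]([CH2-:3])=[CH:4]\C.CO[C:8]#[C:1]C`

The ring of five atoms in which the bonds change, C3, N7, C4, C1 and C8, can be traced in the reaction as drawn: `C/[N+:7]([CH2-:3])=[CH:4]\C.CO[C:8]#[C:1]C>>CO[C:8]1=[C:1](C)[C@H:4](C)[N:7](C)[CH2:3]1`. As drawn, from left to right, this step is a 1,3-dipolar cycloaddition of an azomethine ylide to an alkyne. Partner A is `[CH2-:3]/[N+:7](C)=[CH:4]/C`, which bears C3, C4 and N7, and partner B is `C[C:1]#[C:8]OC`, which bears C1 and C8.

Reading the drawing first, two new bonds have to form, C4-C1 and C3-C8, and none is drawn as breaking. C4-N7 drops to a single bond, and C1-C8, a triple bond on the left, drops to a double bond. The substituents differ at each reacting atom. C3 is a methylene end with a formal negative charge. N7 carries a methyl group and a formal positive charge, and C4 carries a methyl group and one hydrogen. In partner B, C8 bears the methoxy group and C1 a methyl group.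

The drawing leaves several matters open. How far apart are the reacting atoms at the saddle point, how much of each bond change has taken place there, and which way does charge pass? What does it cost to bring each partner into shape, how high is the barrier, and where does the step end?

The optimised saddle point has lengths of 2.80 Å for C4-C1 and 2.50 Å for C3-C8 at the transition state. For comparison, the product has C4-C1 at 1.54 Å at the product end of the path and C3-C8 at 1.51 Å. Bond orders are Wiberg bond orders in the IAO basis and charges are IAO charges, at B3LYP-D3(BJ)/def2-SVP. In these terms, the bond order of C4-C1 at the transition state, 0.11, and that of C3-C8, 0.15, are about the same. On average the two forming bonds stand at 13% of their change in bond order at the transition state. Among the bonds present from the outset, the same structure has a C1-C8 bond order of 2.55 and a C4-N7 bond order of 1.37. The saddle point is early, and along the path the bonds change in one stage.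

Which partner supplies electrons at this point? In the calculation, partner A has given up 0.13 e of charge at the transition state, and partner B has taken up 0.13 e of charge at the transition state.

The remaining questions concern energy. For these, the level here is ωB97M-V/def2-TZVP//B3LYP-D3(BJ)/def2-SVP in the gas phase and the kind of energy electronic energy, save where another is named; a barrier is measured from the complex of the two partners. The price of shaping the two molecules comes first: the electronic distortion energy of partner B at B3LYP-D3(BJ)/def2-SVP in the gas phase, 5.5 kcal/mol, is larger than that of partner A, 2.1 kcal/mol. Next comes an electronic interaction energy of -9.8 kcal/mol between the two distorted partners at the transition state at B3LYP-D3(BJ)/def2-SVP in the gas phase.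

What, then, is the height of the barrier? In the calculation, with the saddle point and the minima on both sides kept as optimised at B3LYP-D3(BJ)/def2-SVP, the barrier in electronic energy above the complex of the two partners in the gas phase comes to 5.3 kcal/mol at B3LYP-D3(BJ)/def2-SVP, 4.6 kcal/mol at M06-2X/6-31G(d), 4.5 kcal/mol at PBE0-D3(BJ)/def2-SVP, 6.7 kcal/mol at ωB97X-D/def2-TZVP and 4.9 kcal/mol at ωB97M-V/def2-TZVP.

The path ends at the ring of `COC1=C(C)[C@H](C)N(C)C1`, with a reaction energy in electronic energy between the minima at the two ends of the path at ωB97M-V/def2-TZVP//B3LYP-D3(BJ)/def2-SVP in the gas phase that comes to -88.7 kcal/mol.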